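Notes to self on this ring-opening series. Start from the drawing, here with the 4-(methoxycarbonyl)phenyl member: `COC(=O)c1ccc([C:2]2=[C:8](C#N)[C:4](=[O:3])[C:6](=[O:5])[O:9]2)cc1>>COC(=O)c1ccc([C:2]([C:8](C#N)=[C:4]=[O:3])=[O:9])cc1.[C-:6]#[O+:5]`. The ring has five atoms: C2, C8, C4, C6 and O9. C2 carries the aryl group and is double-bonded to C8. C8 carries the cyano group. C4 and C6 are neighbouring carbonyl carbons, with O3 on C4 and O5 on C6, and O9 links C6 back to C2.

Two bonds break, O9-C6 and C6-C4, and both sit at C6. That carbon leaves with O5 as carbon monoxide, and C6-O5 rises to a triple bond. In the remaining chain, O9-C2 rises to a double bond, C8-C2 drops to a single bond and C4-C8 rises to a double bond. C2 is then an aryl ketone carbon, and C8 and C4 belong to a ketene.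

All four members share this ring and these two breaking bonds. What differs is the para substituent on the aryl ring: compare `COc1ccc([C:2]2=[C:8](C#N)[C:4](=[O:3])[C:6](=[O:5])[O:9]2)cc1`, `N#C[C:8]1=[C:2](c2ccc([N+](=O)[O-])cc2)[O:9][C:6](=[O:5])[C:4]1=[O:3]` and `N#C[C:8]1=[C:2](c2ccc(Br)cc2)[O:9][C:6](=[O:5])[C:4]1=[O:3]` with the drawing above. That substituent stands outside the five-membered ring, on an aryl group attached to C2, and C2 is bonded to O9. Grouping by what is drawn, the 4-nitrophenyl and 4-(methoxycarbonyl)phenyl members put an atom double-bonded to oxygen on the aryl ring. The 4-methoxyphenyl and 4-bromophenyl members put a singly bonded oxygen or a bromine there.

The forecaster pictured the aryl group pushing electrons across the C2-C8 double bond into the dione and cyano acceptors. It reasoned that a para donor would strengthen that donation and stabilise the closed ring. A donor was thought to have less to offer at the transition state, so the barrier should rise. A para acceptor was thought to do the opposite. It would weaken the push in the reactant and would draw toward itself the negative character that the forecaster mistakenly thought should spill from O9 into the aryl group; conjugation carries such charge to C8, not into a group on C2. The forecaster judged the nitro group the strongest acceptor, the methoxycarbonyl group a moderate one and bromine a weak withdrawer. The forecaster expected that the barrier would rise as acceptor strength fell: the 4-nitrophenyl member lowest, then the 4-(methoxycarbonyl)phenyl member, then the 4-bromophenyl member, with the 4-methoxyphenyl member highest.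

Now the energies. Unless something else is named, an energy here is an electronic energy at ωB97M-V/def2-TZVP on geometries from B3LYP-D3(BJ)/def2-SVP in the gas phase, and a barrier is counted from the reactant at its lowest located minimum. The blind forecast that the barriers would rise in the order the 4-nitrophenyl member, the 4-(methoxycarbonyl)phenyl member, the 4-bromophenyl member and the 4-methoxyphenyl member holds as far as the calculation tells them apart: in rising order of the barrier in electronic energy above the reactant at its lowest located minimum at ωB97M-V/def2-TZVP//B3LYP-D3(BJ)/def2-SVP in the gas phase: the 4-nitrophenyl member, 27.8 kcal/mol; the 4-(methoxycarbonyl)phenyl member, 28.9 kcal/mol, and the 4-bromophenyl member, 29.1 kcal/mol, about the same; the 4-methoxyphenyl member, 30.5 kcal/mol. Those four values leave a range of 2.7 kcal/mol between the lowest and the highest value of the barrier in electronic energy above the reactant at its lowest located minimum at ωB97M-V/def2-TZVP//B3LYP-D3(BJ)/def2-SVP in the gas phase in the series.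

On to the saddle-point structures, where the bond orders are of Wiberg's kind, in the IAO basis and the charges are IAO charges, at B3LYP-D3(BJ)/def2-SVP. The transition state is late in all four members. Member by member, the two breaking bonds have made 75% of their change in bond order on average at the transition state of the 4-nitrophenyl member, and the two breaking bonds have made 75% of their change in bond order on average at the transition state of the 4-(methoxycarbonyl)phenyl member. Then, the two breaking bonds have made 76% of their change in bond order on average at the transition state of the 4-bromophenyl member, and the two breaking bonds have made 77% of their change in bond order on average at the transition state of the 4-methoxyphenyl member. Looking at the 4-nitrophenyl member on its own, at the transition state of the 4-nitrophenyl member, O9-C6 is further along than C6-C4.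

How evenly do the bonds change? The structures show a synchronicity of 0.89 at the transition state of the 4-nitrophenyl member, a synchronicity of 0.90 at the transition state of the 4-(methoxycarbonyl)phenyl member and a synchronicity of 0.90 at the transition state of the 4-bromophenyl member. Alongside them stands a synchronicity of 0.92 at the transition state of the 4-methoxyphenyl member.

Now the reaction energy, with the ring on one side and the ketene plus carbon monoxide on the other. In rising order of the reaction energy in electronic energy between the separate, relaxed molecules of the two sides at ωB97M-V/def2-TZVP//B3LYP-D3(BJ)/def2-SVP in the gas phase: the 4-nitrophenyl member, 15.7 kcal/mol; the 4-(methoxycarbonyl)phenyl member, 16.9 kcal/mol, and the 4-bromophenyl member, 17.0 kcal/mol, about the same; the 4-methoxyphenyl member, 18.6 kcal/mol. Does the reaction energy go along with the barrier here? Among the four members, in every pair that differs in both, the lower barrier in electronic energy above the reactant at its lowest located minimum at ωB97M-V/def2-TZVP//B3LYP-D3(BJ)/def2-SVP in the gas phase goes with the lower reaction energy between the separate, relaxed molecules of the two sides.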